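I begin with the groups on the reacting atoms, in the step `C=C/[CH:3]=[N+:7](\C)[CH2-:2].CC[C:9]#[CH:4]>>C=C[C@@H:3]1[N:7](C)[CH2:2][CH:4]=[C:9]1CC`. C3 carries a vinyl group and N7 carries a methyl group. C3 is double-bonded to N7, and N7 bears the formal plus charge. C2 is a bare methylene end with the formal minus charge. On the other molecule, C9 carries an ethyl group and C4 carries only a hydrogen. Partner A is `C=C/[CH:3]=[N+:7](/[CH2-:2])C`, which bears C2, C3 and N7, and partner B is `[CH:4]#[C:9]CC`, which bears C4 and C9. The step drawn here, read from left to right, is a 1,3-dipolar cycloaddition of an azomethine ylide to an alkyne.

Now the bonds. Two bonds must form: C3-C9 and C2-C4. C3-N7 drops to a single bond. C9-C4 goes from triple to double in the drawing. The product holds a five-membered ring.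

What would a forecaster say from these structures alone? The forecaster reasoned that partner A would have a high-lying filled orbital. It judged partner B an unactivated alkyne. The forecaster concluded that the addition should be facile, with a barrier still to cross. The forecaster argued that C2 should hold the largest coefficient in the filled orbital of partner A. It reasoned that unsubstituted C4 should meet C2 readily. C2-C4 should then be further along in bond order and the shorter of the two at the saddle point. The vinyl group on C3 and the ethyl group on C9 should leave C3-C9 the longer bond.

I turn to the geometry now. The saddle point has a single imaginary frequency of 314i cm-1. The optimised structure has lengths of 2.59 Å for C3-C9 and 2.35 Å for C2-C4 at the transition state. The forecast of 2.42 Å for C3-C9 is 0.17 Å shorter than the calculated value. The forecast of 2.25 Å for C2-C4 is 0.10 Å shorter than the calculated value and counts as a hit.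

I stay at this point and look at the bonding. By bond order is meant the Wiberg bond order in the IAO basis, by charge the IAO charge, at B3LYP-D3(BJ)/def2-SVP. The forming bonds show a bond order of 0.17 for C3-C9 at the transition state and a bond order of 0.26 for C2-C4. The bonds of the partners show a bond order of 1.28 for C3-N7 and a bond order of 2.61 for C9-C4. The blind forecast that C2-C4 would be further along than C3-C9 at the transition state has the numbers leaning in its favour: they put C2-C4 ahead, though not by enough on every measure for a firm call. Where on the path am I? The two forming bonds have made 20% of their change in bond order on average at the transition state. This is an early transition state.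

Energies come next. Barriers are counted from the complex of the two partners; unless something else is named they are given in electronic energy, in the gas phase, at M06-2X/def2-TZVP//B3LYP-D3(BJ)/def2-SVP. What does it cost to bend each partner into shape? The electronic distortion energy of partner A at B3LYP-D3(BJ)/def2-SVP in the gas phase, 5.3 kcal/mol, is smaller than that of partner B, 6.6 kcal/mol. Against that cost stands an electronic interaction energy of -13.0 kcal/mol between the two distorted partners at the transition state at B3LYP-D3(BJ)/def2-SVP in the gas phase.

How high is the climb? The calculation gives a 7.5 kcal/mol barrier in electronic energy above the complex of the two partners at M06-2X/def2-TZVP//B3LYP-D3(BJ)/def2-SVP in the gas phase. The blind forecast of 12.5 kcal/mol for the barrier in electronic energy above the complex of the two partners at M06-2X/def2-TZVP//B3LYP-D3(BJ)/def2-SVP in the gas phase lies 5.0 kcal/mol over the calculated value. Where does the step end? It ends with a -69.0 kcal/mol reaction energy in electronic energy between the minima at the two ends of the path at M06-2X/def2-TZVP//B3LYP-D3(BJ)/def2-SVP in the gas phase.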